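`C[C:5](N)([OH:2])[O:4][CH:3]=O`

Bond ledger for this step: C3-O2 forms, C3-O4 breaks, C5-O2 breaks. The C5-O4 link is drawn single in the reactant and double in the product, so C5-O4 rises to a double bond.

The reactant is `C[C:5](N)([OH:2])[O:4][CH:3]=O`. C5 carries four things: a methyl group, an amino group, the hydroxyl oxygen O2, and the oxygen O4. O4 in turn is bonded to C3, the formyl carbon, which has its own carbonyl oxygen and one hydrogen. The products are `C[C:5](N)=[O:4]` and `O=[CH:3][OH:2]`. Reading the labels across: O2 keeps its hydrogen and ends up on C3, while O4 stays on C5 and turns into the carbonyl oxygen of the amide. So this is a swap of oxygens at C3, and no hydrogen changes its partner. The four reacting atoms are C5, O2, C3 and O4; with the new contact between O2 and C3 drawn in, they close a ring of four atoms at the transition state.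

Questions to carry along the path. How high is the barrier? Where in the stretch of bond changes does the transition state lie? Do the three bonds change in one go, or is there a stop on the way? At the top, which of the changing bonds has come how far?

Conventions before any numbers. For energies, what follows is electronic energy at B3LYP-D3(BJ)/def2-SVP in the gas phase wherever nothing else is named, with each barrier counted from the minimum at the reactant end of the path. For the electronic bookkeeping, the charges are IAO charges and the bond orders are of Wiberg's kind, in the IAO basis.

Start at the reactant end and look at the gap between O2 and C3, next to the two bonds that have to go. The calculation gives this starting position: at 1% of the stretch of the path in which the bonds change the electronic energy at B3LYP-D3(BJ)/def2-SVP in the gas phase is 10.6 kcal/mol above the minimum at the reactant end of the path, with C3-O2 at 2.47 Å (bond order 0.01), C3-O4 at 1.35 Å (1.06), C5-O2 at 1.42 Å (0.94).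

Next thing to look at is the top of the profile, with the same three distances and their bond orders. On its location, the transition state comes at 51% of the stretch of the path in which the bonds change. There the calculation finds that at 51% of the stretch of the path in which the bonds change the electronic energy at B3LYP-D3(BJ)/def2-SVP in the gas phase is 41.1 kcal/mol above the minimum at the reactant end of the path, with C3-O2 at 1.74 Å (bond order 0.51), C3-O4 at 1.55 Å (0.68), C5-O2 at 1.90 Å (0.38).

How does that top rank by bond progress? By the calculation, judged by how far the bond changes have come, the transition state is central.

Now the comparison among the bonds at that point. For the pair at C3, C3-O2 and C3-O4 are about equally far along at the transition state. For the pair at O2, C5-O2 is further along than C3-O2 at the transition state.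

For later checking I also keep the midpoint of each bond change along the path. The calculation says that C5-O2 is half changed at 44% of the stretch of the path in which the bonds change. Then C3-O2 is half changed at 55% of that stretch, and C3-O4 is half changed at 57% of that stretch.

Is there a stop on the way? According to the calculation, the path runs in one stage.

Last, the height itself, noted at both levels side by side. The path's own geometry level gives a barrier of 41.1 kcal/mol in electronic energy above the minimum at the reactant end of the path at B3LYP-D3(BJ)/def2-SVP in the gas phase. The single-point refinement on the same geometries gives a barrier of 42.4 kcal/mol in electronic energy above the minimum at the reactant end of the path at ωB97M-V/def2-TZVP//B3LYP-D3(BJ)/def2-SVP in the gas phase.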